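`COC(=O)[C:7]1=[CH:2][C:8](=O)[CH2:4]1`

Student: How much does the barrier for opening this four-membered ring depend on the level of theory?

Tutor: Start with the atoms themselves. C7 carries the ester group and is joined by a double bond to C2, a ring carbon with one hydrogen. C2 is bonded to C8, the ketone carbon. C8 is also bonded to C4, a methylene carbon, and C4 is bonded to C7, which completes a ring of four carbons. So the ester group stands on the ring carbon next to both C2 and C4, and the ketone oxygen stands on C8. The step as drawn is `COC(=O)[C:7]1=[CH:2][C:8](=O)[CH2:4]1>>COC(=O)[C:7]([CH:2]=[C:8]=O)=[CH2:4]`.

As drawn, from left to right, this step is an electrocyclic ring opening of a cyclobutenone to a vinylketene.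

Compare the two sides atom by atom. C8-C4 breaks. C8-C2 rises to a double bond, C7-C4 rises to a double bond, and C2-C7 drops to a single bond. The ring is gone on the right-hand side: C7 holds the ester group, a methylene end and the chain that ends in C8 and its oxygen.

The saddle point between these two structures and the minima on both sides were optimised at B3LYP-D3(BJ)/def2-SVP in the gas phase. Every other level here is a single point on those same structures. What does each of those levels do to the barrier? How high does the barrier stand at each of them? And what becomes of the reaction energy?

Unless something else is named, an energy here is an electronic energy at B3LYP-D3(BJ)/def2-SVP in the gas phase and a barrier is counted from the reactant at its lowest located minimum.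

The first single point keeps the basis set of the optimisation. In electronic energy in the gas phase, the change from B3LYP-D3(BJ)/def2-SVP to B3LYP/def2-SVP//B3LYP-D3(BJ)/def2-SVP moves the barrier, counted from the reactant at its lowest located minimum, by 0.6 kcal/mol: the two values count as about the same. The second single point keeps that basis set too and brings in another functional. In electronic energy in the gas phase, the change from B3LYP-D3(BJ)/def2-SVP to PBE0-D3(BJ)/def2-SVP//B3LYP-D3(BJ)/def2-SVP raises the barrier, counted from the reactant at its lowest located minimum, by 2.8 kcal/mol. The third stays with that functional and changes the basis set. In electronic energy in the gas phase, the change from B3LYP-D3(BJ)/def2-SVP to PBE0-D3(BJ)/def2-TZVP//B3LYP-D3(BJ)/def2-SVP raises the barrier, counted from the reactant at its lowest located minimum, by 1.8 kcal/mol. The fourth keeps the basis set of the third and brings in a further functional. In electronic energy in the gas phase, the change from B3LYP-D3(BJ)/def2-SVP to ωB97M-V/def2-TZVP//B3LYP-D3(BJ)/def2-SVP raises the barrier, counted from the reactant at its lowest located minimum, by 3.0 kcal/mol.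

Those were the shifts. Now the barriers themselves, in the same order of levels, with the level of the optimisation at the head. A barrier in a paper is always a barrier at some level, and each value here carries the name of its level. Keeping the structures of the saddle point and of the minima on both sides as B3LYP-D3(BJ)/def2-SVP gave them, the barrier in electronic energy above the reactant at its lowest located minimum in the gas phase is 25.0 kcal/mol at B3LYP-D3(BJ)/def2-SVP, 25.6 kcal/mol at B3LYP/def2-SVP, 27.8 kcal/mol at PBE0-D3(BJ)/def2-SVP, 26.8 kcal/mol at PBE0-D3(BJ)/def2-TZVP and 28.0 kcal/mol at ωB97M-V/def2-TZVP.

Now the two ends of the path, taken in that same order. The calculation arrives at a reaction energy that comes to -9.9 kcal/mol in electronic energy between the reactant and the product, each at its lowest located minimum at B3LYP-D3(BJ)/def2-SVP in the gas phase. The first single point yields a reaction energy that comes to -9.1 kcal/mol in electronic energy between the reactant and the product, each at its lowest located minimum at B3LYP/def2-SVP//B3LYP-D3(BJ)/def2-SVP in the gas phase. The second comes to a reaction energy that comes to -5.4 kcal/mol in electronic energy between the reactant and the product, each at its lowest located minimum at PBE0-D3(BJ)/def2-SVP//B3LYP-D3(BJ)/def2-SVP in the gas phase. The third brings a reaction energy that comes to -6.0 kcal/mol in electronic energy between the reactant and the product, each at its lowest located minimum at PBE0-D3(BJ)/def2-TZVP//B3LYP-D3(BJ)/def2-SVP in the gas phase. The fourth yields a reaction energy that comes to -6.8 kcal/mol in electronic energy between the reactant and the product, each at its lowest located minimum at ωB97M-V/def2-TZVP//B3LYP-D3(BJ)/def2-SVP in the gas phase.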